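A: The forecaster had the structures, the bonds that change, the level and the medium, and it had none of the calculated numbers. The step it saw is this one: `CCCC[N@@H+:4]([C@H](C)c1cc2c(cc1OC)OC(C)(C)C=C2)[C@@:10](Oc1ccccc1)(OC(C)(C)C)[O-:6].c1c[c:11]([nH:8]cc1)=[O:1]>>O(c1ccccc1)[C@:10]([N:4]([C@H](C)c1c(OC)cc2OC(C=Cc2c1)(C)C)CCCC)(OC(C)(C)C)[OH:6].c1[n:8][c:11]([OH:1])ccc1`

The step is a proton relay via 2-pyridone which converts a zwitterionic tetrahedral adduct into the neutral one.

B: What can anyone read off the drawing?

A: In the substrate, C10 bears O6, which carries the negative charge, along with a phenoxy group and a tert-butoxy group. C10 also bears N4, which carries the positive charge and H4. In the pyridone, H8 sits on N8 and O1 sits on C11.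

B: And on the other side of the arrow?

A: O6-H8 and H4-O1 are new bonds, while N4-H4 and N8-H8 are lost. In the products N4 is neutral, O6 carries the former H8, and the ring carries the former H4 on O1.

B: What did the forecaster make of the barrier?

A: The forecaster reasoned that the separated charges would be poorly stabilised in the gas phase. It argued that the alkoxide should be strongly basic and the ammonium acidified. It concluded that neutralising both charges should be strongly favourable. The forecaster pictured the two molecules tightly paired and expected very little heavy-atom reorganisation. The barrier should then be mostly a matter of moving light atoms.

B: And how did it picture the transition state?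

A: The forecaster reasoned that the alkoxide was the strongest base present and that the ring nitrogen was a fairly acidic donor. It expected H8 to run ahead, with N8-H8 stretched beyond its normal length. The forecaster assumed that the groups around N4 would delay the delivery of H4. H4-O1 should then be long at the transition state and short of a full bond.

B: Turn to the calculation. What kind of calculation is it?

A: Both energies and geometries were computed with OrbMol v2, a neural network potential. Gas-phase electronic energy is meant, counted from the minimum on the reactant side; at the reactant end the molecules form a single complex. One conformer and arrangement of the partners was followed, and a lower one may exist.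

B: How high is the barrier?

A: The computation gives a 7.8 kcal/mol barrier. The blind guess of 3.0 kcal/mol for the barrier came out 4.8 kcal/mol too low.

B: Now H4, between N4 and O1. What do the bonds look like there?

A: Wiberg bond orders were computed with GFN2-xTB. At N4, the calculation sets N4-H4 at 1.04 Å in the path's first minimum beside N4-H4 at 1.19 Å at the transition state. The saddle point carries an N4-H4 bond order of 0.55 and an H4-O1 bond order of 0.33. On the ring oxygen, the computed values are H4-O1 at 1.00 Å in the path's last minimum and H4-O1 at 1.33 Å in the transition state. The guess of 1.35 Å for H4-O1 turned out 0.02 Å too long.

B: What stands at the heavy atoms, around C10 and on the ring?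

A: The computed saddle point shows a C10-O6 bond order of 1.06, an N4-C10 bond order of 0.86 and an O1-C11 bond order of 1.32.

B: That leaves H8, between N8 and O6. What does O6 show?

A: The structure has an O6-H8 length of 1.04 Å at the transition state, and the product side has O6-H8 at 0.99 Å at the product end of the path. In bond orders, the saddle point pairs an O6-H8 bond order of 0.69 in the transition state with an N8-H8 bond order of 0.17.

B: And the ring nitrogen?

A: Here the computed values are N8-H8 at 1.04 Å at the start of the path and N8-H8 at 1.58 Å at the saddle. The forecast of 1.25 Å for N8-H8 lay 0.33 Å too short. The potential stands in for ωB97M-V with def2-TZVPD. To agree with DFT on steps of this kind, the energy of the saddle point was lowered by three tenths of a kcal/mol. Zero-point energy is missing from the electronic energies, while a hydrogen moves in this step.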